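The reaction as drawn is `Oc1ccc(cc1O)/[CH:9]=[CH:7]/C(NC1CCCCC1)=O.C1[CH:8]=[CH:2][CH:1]=[CH:4]1.c1ccc(cc1)Nc1c(=O)c(c1Nc1ccccc1)=O>>Oc1c(O)ccc([C@@H:9]2[C@H:7]([C@H:8]3[CH:2]=[CH:1][C@@H:4]2C3)C(=O)NC2CCCCC2)c1.O=c1c(c(c1=O)Nc1ccccc1)Nc1ccccc1`. The forecaster was shown the structures, the bonds that change, the method and what was asked, but no number. The forecaster reasoned that the diphenylsquaramide would take no part in bonding. Its two nitrogen-hydrogen groups should engage the amide carbonyl oxygen, drawing electron density from the alkene and modestly lowering its acceptor orbital. The forecaster judged the alkene of the substrate to be not very reactive. It reasoned that an amide would be a weaker acceptor than an ester or a ketone because its nitrogen would feed the carbonyl. It also reasoned that the electron-rich dihydroxyphenyl ring would have to give up part of its conjugation with the alkene at the transition state. The forecaster expected the pull of the diphenylsquaramide to remove part of the barrier that an unactivated amide would face.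

The forecaster reasoned that polarisation by the activated carbonyl would make C9 the electrophilic end of the alkene. The forecaster judged attack at C7 less favourable, since it would place developing negative charge at the benzylic position without the carbonyl's help. The donating character of the aryl group on C9 should limit this preference, and the forecaster expected a moderate difference between the two distances. The forecaster expected C9-C4 to be the shorter of the two forming bonds at the saddle point, with C7-C8 the longer.

The reaction is a Diels-Alder reaction of an unsaturated carbonyl compound with a squaramide beside it. A neural network potential named OrbMol v2 yielded the energies and coordinates. The potential approximates ωB97M-V/def2-TZVPD. A small network trained on like steps at the potential's target DFT level corrected both geometries and energies. The scale is gas-phase electronic energy, from the starting minimum; in that minimum the molecules lie together as a single complex. Two bonds form, C9-C4 and C7-C8. The step has a barrier of 20.3 kcal/mol. The blind forecast of 21.0 kcal/mol for the barrier turned out 0.7 kcal/mol too high. The energy balance of the step is a reaction energy of -21.7 kcal/mol between the two end minima, where the products remain together as one complex. One conformer and arrangement of the partners was followed, and a lower one may exist.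

In the product C7-C9, C4-C1 and C2-C8 are single bonds, and C1-C2 is a double bond. Bond orders are Wiberg values, from GFN2-xTB. The saddle point has a bond order of 1.41 for C7-C9 in the transition structure, a bond order of 1.43 for C4-C1 and a bond order of 1.47 for C2-C8. Beside them stands a bond order of 1.41 for C1-C2. The two new bonds show a bond order of 0.37 for C9-C4 and a bond order of 0.29 for C7-C8. The product contains C9-C4 measuring 1.57 Å at the product end of the path and C7-C8 measuring 1.56 Å in the path's last minimum. The computed saddle point shows C9-C4 of length 2.11 Å. The guess of 2.17 Å for C9-C4 ended up 0.06 Å too long. The other new bond appears with C7-C8 at 2.27 Å at the saddle. The forecast of 2.30 Å for C7-C8 ended up 0.03 Å too long. Not drawn is a hydrogen bond at all three points, from a hydrogen on nitrogen of the diphenylsquaramide to a carbonyl oxygen (two bonds from C7). The drawing leaves out a hydrogen bond from another hydrogen on nitrogen of the diphenylsquaramide to a carbonyl oxygen (two bonds from C7), present at all three points. The carbonyl group on the alkene lies under the diene (endo), and the other approach is not told here.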